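`N#C[C@@H:3]1C[C@@H]2C[C@@H:2]2[N:1]1[C:5](=[O:4])[C@@H:6](N)C1CCN(C(=O)c2ccc3cnccc3n2)CC1`

A five-membered ring containing N1 is fused along one edge to a cyclopropane, and C2, bonded to N1, is one of the two carbons shared by the rings. On the other side of N1, the ring carbon C3 carries the nitrile. The acyl group on N1 leads through C5 to C6, which bears a free amine and a piperidine ring. The piperidine nitrogen is in turn acylated by a bicyclic aromatic unit of two fused six-membered rings, each with one ring nitrogen.

`N#C[C@@H:3]1C[C@@H]2C[C@@H:2]2[N:1]1[C:5](=[O:4])[C@@H:6](N)C1CCN(C(=O)c2ccc3cnccc3n2)CC1`

The moving part is C5-N1, the link between the acyl carbon and the ring nitrogen. The motion is a rotation about the carbon-nitrogen bond in a tertiary amide. The two ring neighbours of N1 differ in kind, as C2 belongs to the cyclopropane and C3 holds the nitrile. The origin of the structures and energies is a neural network potential named OrbMol v2.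

The forecaster weighed the two end forms from the drawing alone. At the start, the amine on C6 was taken to reach toward the nitrile carbon on C3, a weak attraction, whereas at the end the nitrile was placed beside O4, with their negative ends repelling. The tied-back C2 facing the bulky C6 at the end was counted as relief of crowding, and with these effects almost cancelling, the electrostatics were judged to win slightly in the isolated molecule, leaving the end a little above the start. The barrier was placed below that of a plain dialkyl amide, as the nitrile draws electron density from N1 and the cyclopropyl attachment lets N1 pyramidalize readily, both weakening the partial double bond. The crowded acyl side was thought to unsettle the ground state a little as well. At the transition state, the forecaster pictured the lone pair on N1 leaving conjugation and the axis stretching to almost a single-bond length.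

The calculation begins with the arrangement around the axis. The side of O4 is held by C2 at the start and by C3 at the end. At the transition state C2 and C3 straddle the carbonyl plane and lean toward O4. Two torsions follow the turn. At the start the torsion O4-C5-N1-C2 is about 10°, at the saddle point 59°, at the end about -175°. The torsion O4-C5-N1-C3 reads -58° at the transition state, against about 180° at the start and about -10° at the end. Bond lengths come next, for the axis and for the bonds leaving C5. At the start C5-N1 is 1.37 Å, at the saddle point 1.45 Å, at the end 1.36 Å. C5-O4 is 1.22 Å at the start, 1.20 Å at the transition state and 1.22 Å at the end, and C5-C6 passes from 1.54 Å through 1.51 Å at the saddle to 1.53 Å. The angle sum at N1 moves from 359° through about 325° in the transition structure to 358°.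

Energies complete the profile. The zero is the first minimum, in gas-phase electronic energy. The path crosses a saddle point 12.3 kcal/mol above the start. The barrier rests on a single initial conformer. Counted from the start, the final form is 4.0 kcal/mol lower. The final form sits behind a return barrier of 16.3 kcal/mol. Only one of the two ways over the top was calculated. These numbers rest on a trained model with a defined target. The potential approximates ωB97M-V with def2-TZVPD.

Against these values, the forecast stands as follows. For the barrier the forecast stood at 15.5 kcal/mol, 3.2 kcal/mol too high. On end minus start the forecaster offered 0.5 kcal/mol, which is 4.5 kcal/mol too high. The guess of 1.45 Å for the axis at the saddle point met the computed value.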